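The ring in which the bonds change holds five atoms, and the labels in the reaction as drawn name them: `COC(=O)[C:1]#[N+:7][N-:4]C.C1COC(C[C:2]#[CH:6])O1>>COC(=O)[c:1]1[n:7][n:4](C)[cH:6][c:2]1CC1OCCO1`. As drawn, from left to right, this step is a 1,3-dipolar cycloaddition of a nitrile imine to an alkyne. Read round the ring, the atoms run C1, N7, N4, C6, C2, and back to C1.

One partner, `C[N-:4][N+:7]#[C:1]C(=O)OC`, supplies C1, N7 and N4. C1 carries the ester group and is joined to N7 by a triple bond. N7 bears a formal positive charge and is joined to N4, which bears a formal negative charge and carries a methyl group. The other partner, `[CH:6]#[C:2]CC1OCCO1`, supplies C2 and C6, the two carbons of its triple bond. C6 carries the hydrogen, and C2 is joined through a methylene group to the ring with two oxygens.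

Two bonds form: C1-C2 and N4-C6. Each joins an atom of one partner to an atom of the other, and N7 gains no new partner of its own. The drawn product is `COC(=O)[c:1]1[n:7][n:4](C)[cH:6][c:2]1CC1OCCO1`. There the ester group stands on C1, the methyl group on N4, the hydrogen on C6, and the methylene group on C2, with the ring of two oxygens intact. C1-N7 and C2-C6, each drawn as a triple bond in its partner, stand in the drawn product as bonds of the new ring.

The level is B3LYP-D3(BJ)/def2-SVP in the gas phase, the energies are given in electronic energy and a barrier is counted from the complex of the two partners, unless something else is named. The bond orders are of Wiberg's kind, in the IAO basis. The path has a single stage.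

How high is the barrier to closing this ring? The calculation gives a barrier that comes to 15.6 kcal/mol in electronic energy above the complex of the two partners at B3LYP-D3(BJ)/def2-SVP in the gas phase. Beside it stands a barrier that comes to 17.0 kcal/mol in electronic energy above the complex of the two partners at ωB97M-V/def2-TZVP//B3LYP-D3(BJ)/def2-SVP in the gas phase.

Where does the transition state lie along the path? 21% of the stretch of the path in which the bonds change lies before the transition state. And how far have the bond changes come there? Judged by how far the bond changes have come at the transition state, 16% on average (under 40% early, over 60% late), the transition state is early; the per cent of the stretch says where it lies on the way, which is another measure.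

The distances to read along the path are those between C1 and C2 and between N4 and C6. The point at 21% of the stretch of the path in which the bonds change has an electronic energy at B3LYP-D3(BJ)/def2-SVP in the gas phase of 15.6 kcal/mol above the complex of the two partners, with 2.33 Å for C1-C2 (bond order 0.22), 2.42 Å for N4-C6 (0.19).

How do C1-C2 and N4-C6 stand at the next point to examine? The point at 74% of that stretch has an energy of -42.0 kcal/mol, with 1.62 Å for C1-C2 (bond order 1.02), 1.83 Å for N4-C6 (0.89). From the point at 74% of that stretch the energy has 60.6 kcal/mol yet to fall to the minimum at the product end of the path. The step carries a -102.6 kcal/mol reaction energy in electronic energy between the minima at the two ends of the path at B3LYP-D3(BJ)/def2-SVP in the gas phase.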